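Which bonds have to be made and broken in `CC[CH:9]=[C:3]=O.C1C[CH:1]=[CH:7]1>>CC[C@@H:9]1[C:3](=O)[C@H:7]2CC[C@@H:1]12`? As drawn, from left to right, this step is a [2+2] cycloaddition of a ketene with an alkene to a cyclobutanone. C9-C1 forms and C3-C7 forms, and these two new bonds join the two molecules. In the ketene `CC[CH:9]=[C:3]=O`, C9-C3 is the reacting double bond, and it drops to a single bond. C9 carries an ethyl group and one hydrogen, while C3 carries a doubly bonded oxygen and no hydrogen. In cyclobutene `[CH:1]1=[CH:7]CC1`, C7-C1 is the ring double bond, and it drops to a single bond. C1 and C7 each carry one hydrogen and one methylene group. The product `CC[C@@H:9]1[C:3](=O)[C@H:7]2CC[C@@H:1]12` is a bicyclic ketone: a cyclobutanone ring of C9, C3, C7 and C1 shares C7-C1 with a second four-membered ring, which holds two methylene groups. It is drawn with a defined configuration at C9, C7 and C1. The barriers told here are electronic energies, all at B3LYP-D3(BJ)/def2-SVP; the geometries are those optimised in the gas phase, and a solvent model enters by single-point energies on them; every barrier is taken from the separated molecules. From the gas phase to a conductor-like polarizable continuum model of acetonitrile this step's barrier goes from 19.8 kcal/mol to 15.9 kcal/mol: the change of medium shifts the barrier by -3.9 kcal/mol. Across the 72 steps counted in this class, the median shift of the barrier is -3.5 kcal/mol; eight of ten lie between -5.8 kcal/mol and -1.8 kcal/mol; this step belongs to those counted and lies within that span. If a further step of this class is in question, the class's rule gives that step's barrier in the conductor-like model of acetonitrile as the one in the gas phase less 3.5 kcal/mol, plus or minus 2.3 kcal/mol, the farthest that the span runs from its median; such a margin leaves the continuum model's own error aside; at 2.3 kcal/mol the margin is over half of the median's 3.5 kcal/mol: the rule says which way the barrier shifts rather than how far. With this step's own numbers the rule reads 19.8 kcal/mol less 3.5 kcal/mol, or 16.3 kcal/mol, beside 15.9 kcal/mol computed in the conductor-like model of acetonitrile, and that leaves 0.4 kcal/mol, inside the margin; without the 3.5 kcal/mol of the rule the gap is 3.9 kcal/mol.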